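Start at the reactant end of the path, and check every atom: `CS(=O)(=O)[N:3]=[N+:4]=[N-:1].O=C1OC(=O)[CH:6]=[CH:5]1>>CS(=O)(=O)[N:3]1[N:4]=[N:1][C@@H:6]2C(=O)OC(=O)[C@H:5]12`.

As drawn, from left to right, this step is a 1,3-dipolar cycloaddition of an azide to an alkene.

Take the left side atom by atom. N3 carries the methylsulfonyl group through its bond to sulfur and is joined to N4, the central nitrogen with the formal positive charge. N1 stands at the terminus with the formal negative charge. In the other partner, C5 and C6 are joined by a double bond inside a five-membered ring, which also holds two carbonyl carbons and a ring oxygen. C5 and C6 each bear one hydrogen and one carbonyl carbon.

Now the right side, with the same suspicion. N3 is bonded to C5, and N1 to C6. Count the new ring: N3, N4, N1, C6, C5, five atoms, fused to the old ring along C5-C6. Two bonds form, N3-C5 and N1-C6. C5-C6 drops to a single bond. N3-N4 drops to a single bond as well. The sulfur stays on N3 on both sides of the arrow.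

That much can be read off the drawing. Anything further needs its terms stated. By bond order is meant the Wiberg bond order in the IAO basis. Unless something else is named, barriers are counted from the complex of the two partners and given in electronic energy, in the gas phase, at B3LYP-D3(BJ)/def2-SVP.

How far is N3 from C5, and N1 from C6, at the opening point worth checking? At 2% of the stretch of the path in which the bonds change, the electronic energy at B3LYP-D3(BJ)/def2-SVP in the gas phase is 9.0 kcal/mol above the complex of the two partners, with N3-C5 at 2.45 Å (bond order 0.06), N1-C6 at 2.65 Å (0.05).

How high is the pass itself? In the calculation, the transition state carries a barrier of 21.7 kcal/mol at B3LYP-D3(BJ)/def2-SVP in the gas phase, in electronic energy, above the complex of the two partners. Beside it stands a barrier of 25.5 kcal/mol at ωB97M-V/def2-TZVP//B3LYP-D3(BJ)/def2-SVP in the gas phase, in electronic energy, above the complex of the two partners.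

And where along the stretch does that transition state lie? 49% of the stretch of the path in which the bonds change lies before the transition state.

Is a place on the path enough to class it, or do the bond orders say something else? Early or late is judged here by the bond orders: on average the two forming bonds have come 40% of their way at the transition state (early under 40%, late over 60%), which makes it central; the place on the way, in per cent of the stretch, is a second measure.

Along the path the bonds change in one stage.

The two labels to test once more are N3-C5 and N1-C6. On the far side of the pass, what lengths and bond orders do they reach? At 96% of the stretch of the path in which the bonds change, the electronic energy at B3LYP-D3(BJ)/def2-SVP in the gas phase is 3.1 kcal/mol below the complex of the two partners, with N3-C5 at 1.54 Å (bond order 0.90), N1-C6 at 1.64 Å (0.88).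

The path goes on beyond the point at 96% of that stretch: the energy there is still 6.5 kcal/mol above the minimum at the product end of the path. The calculation gives a -9.6 kcal/mol reaction energy at B3LYP-D3(BJ)/def2-SVP in the gas phase, in electronic energy, between the minima at the two ends of the path.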